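Start with what hangs on the ring in `COc1cccc(-[c:4]2[n:1][n:3](C)[c:2](=O)[o:5]2)c1>>COc1cccc([C:4]#[N+:1][N-:3]C)c1.O=[C:2]=[O:5]`: C4 carries a phenyl ring with a methoxy group meta to the link, N3 carries a methyl group, and C2 carries a carbonyl oxygen. The step drawn here, read from left to right, is a loss of carbon dioxide from a 1,3,4-oxadiazol-2(3H)-one to a nitrile imine. The left side is one molecule, with a five-membered ring of two carbons, two nitrogens and one oxygen. The ring atoms run C4, N1, N3, C2, O5, and O5 closes back onto C4. Drawn with localised bonds, C4 and N1 share a double bond, and the other four ring links are single. The right side is two separate molecules. One is carbon dioxide, `O=[C:2]=[O:5]`, made up of C2, O5 and the carbonyl oxygen. The other is the nitrile imine `C[N-:3][N+:1]#[C:4]c1cccc(OC)c1`, an open chain with C4 joined to N1 and N1 joined to N3. In that chain N1 bears a formal positive charge and N3 a formal negative charge, and the molecule as a whole is neutral. Two ring bonds are gone on the product side: C4-O5 breaks, and N3-C2 breaks. No pair of atoms gets a bond that it lacked on the left; what is new on the right is bond multiplicity. C2-O5 rises to a double bond, which gives C2 two double bonds to oxygen. C4-N1 rises to a triple bond, and C4 has lost its oxygen neighbour.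
By reaction energy is meant the difference between the separate, relaxed molecules of the two sides; the geometries come from B3LYP-D3(BJ)/def2-SVP and stay the same at both levels; electronic energies in the gas phase are used throughout. This step's reaction energy is 50.2 kcal/mol at B3LYP-D3(BJ)/def2-SVP and 42.3 kcal/mol at B3LYP-D3(BJ)/def2-TZVP, a shift of -7.9 kcal/mol. Among the 111 steps counted for this class, the shift has a median of -7.5 kcal/mol, eight of ten from -7.9 kcal/mol to -6.9 kcal/mol; this step is among those counted and lies at the lower end of that span. For a further step of this class, take 7.5 kcal/mol off the value at B3LYP-D3(BJ)/def2-SVP, and the result estimates its reaction energy at B3LYP-D3(BJ)/def2-TZVP, usually to within 0.6 kcal/mol, that span's farthest reach from its median; the margin is on the shift between the two levels alone, not on how accurate either level is. On this step: 50.2 kcal/mol less 7.5 kcal/mol gives 42.7 kcal/mol; the calculation at B3LYP-D3(BJ)/def2-TZVP has 42.3 kcal/mol; the difference, 0.4 kcal/mol, is inside the margin.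

How often such an estimate holds was counted on some computed cases of the class; for further cases it may hold less often.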